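Question: in the step `FC(F)(F)[C:6]#[N+:5][S-:1].C[C:7](C)=[N:9]C(F)(F)F>>C[C:7]1(C)[C:6](C(F)(F)F)=[N:5][S:1][N:9]1C(F)(F)F`, which bonds change, what does the transition state look like, how high is the barrier and where does the step end?

C6-C7 and S1-N9 have to be made, and no bond breaks outright. C6-N5 goes from a triple to a double bond, and C7-N9 drops to a single bond. As drawn, from left to right, this step is a 1,3-dipolar cycloaddition of a nitrile sulfide to an imine. This way round is computed here as a rival to the other one; whether partners of these two kinds take it in an experiment is not said here. Partner A is `FC(F)(F)[C:6]#[N+:5][S-:1]`, which bears S1, N5 and C6, and partner B is `C[C:7](C)=[N:9]C(F)(F)F`, which bears C7 and N9.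

N5 is the central atom of partner A, with S1 at one end and C6 at the other. In partner B, a double bond joins C7 to N9. The two ends of partner A meet the two ends of that double bond. The product `C[C:7]1(C)[C:6](C(F)(F)F)=[N:5][S:1][N:9]1C(F)(F)F` holds a five-membered ring. A trifluoromethyl group stands on C6 and another on N9, and C7 carries two methyl groups.

By bond order is meant the Wiberg bond order in the IAO basis, by charge the IAO charge, at B3LYP-D3(BJ)/def2-SVP. How far apart are the reacting atoms at the saddle point, and how far has each new bond come? The saddle point shows 2.13 Å for C6-C7 and 2.56 Å for S1-N9 at the transition state. The finished ring has C6-C7 measuring 1.55 Å at the product end of the path and S1-N9 measuring 1.77 Å. In bond order, the optimised structure has a bond order of 0.35 for C6-C7 at the transition state and a bond order of 0.26 for S1-N9. C6-C7 has made 38% of its change in bond order, and S1-N9 has made 28% of its change in bond order. Where does that put the saddle point between the two ends of the path? The two forming bonds have made 33% of their change in bond order on average, and the transition state is early. Is there an intermediate on the way? The path runs in one stage.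

For the energies, the level is ωB97M-V/def2-TZVP//B3LYP-D3(BJ)/def2-SVP in the gas phase and the energies are given in electronic energy, unless something else is named; a barrier is counted from the complex of the two partners. Which pairing of frontier orbitals has the narrower gap? For the frontier orbitals, the gap from the HOMO of partner B to the LUMO of partner A at B3LYP-D3(BJ)/def2-SVP, 6.1 eV, is larger than the gap from the HOMO of partner A to the LUMO of partner B at B3LYP-D3(BJ)/def2-SVP, 5.7 eV. What does it cost to bend each partner into shape? In the calculation, the electronic distortion energy of partner B at B3LYP-D3(BJ)/def2-SVP in the gas phase, 9.6 kcal/mol, is smaller than that of partner A, 18.2 kcal/mol. Against this cost stands an electronic interaction energy of -20.8 kcal/mol between the two distorted partners at the transition state at B3LYP-D3(BJ)/def2-SVP in the gas phase.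

How high, then, is the climb from the complex? The calculation gives a barrier of 18.0 kcal/mol in electronic energy above the complex of the two partners at ωB97M-V/def2-TZVP//B3LYP-D3(BJ)/def2-SVP in the gas phase. And where does the step end? The computed path closes with a reaction energy in electronic energy between the minima at the two ends of the path at ωB97M-V/def2-TZVP//B3LYP-D3(BJ)/def2-SVP in the gas phase that comes to -37.0 kcal/mol.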